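Two molecules meet here, `O=[C:6]=[CH:5]Cl` and `CC[CH:1]=[O:9]`. In the ketene, C5 carries a chlorine atom and a hydrogen, and C6 sits between C5 and its own terminal oxygen, doubly bonded to each. In the aldehyde, C1 carries an ethyl group and a hydrogen and is doubly bonded to O9.

The product is `CC[C@H:1]1[C@@H:5](Cl)[C:6](=O)[O:9]1`. It holds a four-membered ring with one oxygen atom in it. The ethyl group still stands on C1 and the chlorine on C5, and these two carbons are now neighbours. The carbonyl oxygen of C6 stays outside the ring.

Which bonds must change to get there? C5-C1 forms, and C6-O9 forms. C5-C6 drops to a single bond, and C1-O9 drops to a single bond as well. Two new bonds and two double bonds that are given up, all in the same step as drawn.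

That leaves several things open. Do the bond changes come in one sweep or in separate stages? Where on the path does the transition state lie? How high is it? And where do the atoms stand when the ring is all but closed?

To speak of how far a bond has come, a measure is needed: bond orders are Wiberg bond orders in the IAO basis. For the energies a convention is needed too: the level is B3LYP-D3(BJ)/def2-SVP in the gas phase and the energies are given in electronic energy, unless something else is named; a barrier is counted from the complex of the two partners.

The shape of the path is the matter to settle at the start. In the calculation, along the path the bonds change in one stage.

Now the walk from the reactant end. What to look at near the top of the climb is the pair of gaps that must close, the one from the chlorine-bearing carbon to the aldehyde carbon and the one from the central ketene carbon to the aldehyde oxygen. On the computed path, at 24% of the stretch of the path in which the bonds change the electronic energy at B3LYP-D3(BJ)/def2-SVP in the gas phase is 18.7 kcal/mol above the complex of the two partners, with C5-C1 at 2.37 Å (bond order 0.21), C6-O9 at 1.84 Å (0.37).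

Where is the saddle point itself? The answer of the calculation is that the transition state lies at 27% of the stretch of the path in which the bonds change. As a verdict on its position, judged by how far the bond changes have come, the transition state is early.

How high is it? The path's own top corresponds to a barrier in electronic energy above the complex of the two partners at B3LYP-D3(BJ)/def2-SVP in the gas phase that comes to 18.8 kcal/mol. A single-point energy on the same geometries yields a barrier in electronic energy above the complex of the two partners at ωB97M-V/def2-TZVP//B3LYP-D3(BJ)/def2-SVP in the gas phase that comes to 21.1 kcal/mol.

Beyond the top, each new bond has a mark of its own on the path. For the carbon-oxygen contact, C6-O9 is half changed at 32% of the stretch of the path in which the bonds change. For the carbon-carbon contact, C5-C1 is half changed at 39% of that stretch.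

What remains is the product end. The thing to look at there is the ring: the two contacts that were gaps are now ring bonds, and their lengths and bond orders tell what kind of bonds they are. Close to the end of the path, at 99% of the stretch of the path in which the bonds change the electronic energy at B3LYP-D3(BJ)/def2-SVP in the gas phase is 17.8 kcal/mol below the complex of the two partners, with C5-C1 at 1.59 Å (bond order 0.93), C6-O9 at 1.38 Å (0.99).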